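For the step `C/[N+:2]([O-:8])=[CH:5]/c1cccs1.C[C:9](C)=[S:6]>>C[N:2]1[O:8][C:9](C)(C)[S:6][C@@H:5]1c1cccs1`, how high is the barrier, and how much does that number depend on the level of theory?

Let us start with the bonds. Two have to be made: C5-S6 and O8-C9. No bond is lost entirely, yet C5-N2 drops to a single bond and S6-C9 drops to a single bond. C5 carries the thiophene ring, N2 carries a methyl group and C9 carries two methyl groups. In the product, N2, O8, C9, S6 and C5 make up a five-membered ring. The step drawn here, read from left to right, is a 1,3-dipolar cycloaddition of a nitrone to a thiocarbonyl group.

The saddle point and the minima on both sides were optimised at B3LYP-D3(BJ)/def2-SVP in gas phase. Every other level in this comparison is a single point on those structures. That leaves three questions for us. How high is the barrier? What does each single point give? How far does each one stand from the level of the optimisation?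

What follows is electronic energy at B3LYP-D3(BJ)/def2-SVP in the gas phase, with each barrier counted from the complex of the two partners, wherever nothing else is named. For the optimised saddle point, the calculation gives a barrier of 10.1 kcal/mol above the complex of the two partners, in electronic energy at B3LYP-D3(BJ)/def2-SVP in the gas phase. The next single point brings a barrier of 12.8 kcal/mol above the complex of the two partners, in electronic energy at B3LYP/6-31G(d)//B3LYP-D3(BJ)/def2-SVP in the gas phase. The second comes out with a barrier of 13.4 kcal/mol above the complex of the two partners, in electronic energy at B3LYP/def2-SVP//B3LYP-D3(BJ)/def2-SVP in the gas phase. The third yields a barrier of 9.5 kcal/mol above the complex of the two partners, in electronic energy at B3LYP-D3(BJ)/6-31G(d)//B3LYP-D3(BJ)/def2-SVP in the gas phase. The fourth returns a barrier of 11.7 kcal/mol above the complex of the two partners, in electronic energy at M06-2X/def2-TZVP//B3LYP-D3(BJ)/def2-SVP in the gas phase. The fifth provides a barrier of 12.8 kcal/mol above the complex of the two partners, in electronic energy at ωB97X-D/6-311+G(d,p)//B3LYP-D3(BJ)/def2-SVP in the gas phase.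

Now look at the far end of the path, where the new ring stands finished. What separates the two minima? The optimised structures come out with a -6.0 kcal/mol reaction energy between the minima at the two ends of the path, in electronic energy at B3LYP-D3(BJ)/def2-SVP in the gas phase. The next single point brings a -4.1 kcal/mol reaction energy between the minima at the two ends of the path, in electronic energy at B3LYP/6-31G(d)//B3LYP-D3(BJ)/def2-SVP in the gas phase. The second comes out with a -3.1 kcal/mol reaction energy between the minima at the two ends of the path, in electronic energy at B3LYP/def2-SVP//B3LYP-D3(BJ)/def2-SVP in the gas phase. The third yields a -6.9 kcal/mol reaction energy between the minima at the two ends of the path, in electronic energy at B3LYP-D3(BJ)/6-31G(d)//B3LYP-D3(BJ)/def2-SVP in the gas phase. The fourth returns a -13.1 kcal/mol reaction energy between the minima at the two ends of the path, in electronic energy at M06-2X/def2-TZVP//B3LYP-D3(BJ)/def2-SVP in the gas phase. The fifth provides a -10.5 kcal/mol reaction energy between the minima at the two ends of the path, in electronic energy at ωB97X-D/6-311+G(d,p)//B3LYP-D3(BJ)/def2-SVP in the gas phase.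

That brings us back to the saddle point and your question of how much the level matters. Taking the levels in the same order, set against B3LYP-D3(BJ)/def2-SVP, B3LYP/6-31G(d)//B3LYP-D3(BJ)/def2-SVP raises the barrier, counted from the complex of the two partners, by 2.7 kcal/mol; both barriers are in electronic energy in the gas phase. The dispersion term has its own entry: at B3LYP-D3(BJ)/def2-SVP, in electronic energy, the D3(BJ) dispersion term lowers the barrier, counted from the complex of the two partners, by 3.3 kcal/mol. With the third single point, set against B3LYP-D3(BJ)/def2-SVP, B3LYP-D3(BJ)/6-31G(d)//B3LYP-D3(BJ)/def2-SVP moves the barrier, counted from the complex of the two partners, by 0.6 kcal/mol: the two values count as about the same; both barriers are in electronic energy in the gas phase. Turning to the fourth, set against B3LYP-D3(BJ)/def2-SVP, M06-2X/def2-TZVP//B3LYP-D3(BJ)/def2-SVP raises the barrier, counted from the complex of the two partners, by 1.6 kcal/mol; both barriers are in electronic energy in the gas phase. And for the fifth, set against B3LYP-D3(BJ)/def2-SVP, ωB97X-D/6-311+G(d,p)//B3LYP-D3(BJ)/def2-SVP raises the barrier, counted from the complex of the two partners, by 2.7 kcal/mol; both barriers are in electronic energy in the gas phase.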